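The groups next to the metal come first, and the whole step is drawn here: `Cc1ccc(S[C@@H](C)[C:5](c2ccccc2)=[O:3])cc1.[IrH+:7]<-1<-2<-3<-4<-5(<-[cH]6[cH]4[cH]3[cH-]1[cH]62)[N:4](S(=O)(c1ccc(cc1)C)=O)CC[NH2:1]5>>Cc1ccc(S[C@@H](C)[C@H:5](c2ccccc2)[OH:3])cc1.[Ir+:7]1<-2<-3<-4<-5([N:4](S(=O)(=O)c6ccc(cc6)C)CC[NH:1]1)<-[cH]1[cH]2[cH]5[cH]3[cH-]41`. In the starting complex Ir7 holds cyclopentadienyl and a tosylated ethylenediamine. Structures and energies rest on a neural network potential, OrbMol v2. Iridium Ir7 also holds H7, and N1, the amine nitrogen of that diamine, holds H1, while N4 is the nitrogen bonded to the sulfonyl group. The charges drawn on the metal and on its ring cancel, and the complex is neutral. The partner is a ketone: C5 carries O3, a phenyl ring and a carbon bearing a methyl group and a sulfur-linked tolyl ring. At the start and at the end the two drawn molecules lie together as one complex. The drawing shows a transfer of two hydrogens, one from iridium and one from nitrogen, to a carbonyl group. In the drawing C5-H7 and O3-H1 form while Ir7-H7 and N1-H1 break.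

The forecaster saw the structures, the type of step, the method and a remark on the start, but no number. The forecaster reasoned that the ring ligand and N4 both fed electrons into iridium and left the hydride H7 rich, while coordination to the metal made the proton H1 on N1 acidic. It took this pair to cross the carbonyl through a ring of atoms in one concerted but uneven motion, the hydride leading and the proton following largely after the saddle point. It judged C5 activated by the neighbouring carbon with its electron-withdrawing arylthio group, a gain that conjugation with the phenyl ring offset a little. It gave the phenyl ring a mild attraction to the ring ligand, which pulled the saddle point down, and let the methyl group and the thioether carbon turn away from any crowding. It took the start to be a complex held by a hydrogen bond from N1-H1 to O3, which kept any cost of association out of the barrier, and with little charge separation to pay for in the gas phase it settled on a low barrier. On the energy change it weighed a favourable carbonyl reduction against the price of forming the unsaturated amido metal centre, which donation from nitrogen stabilised and the product alcohol kept hydrogen-bonded, and it arrived at a step almost thermoneutral, just downhill. At the transition state it pictured Ir7-H7 stretched only moderately, with C5 and H7 still well apart.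

The answer now turns to the calculation. Only this one step of the cycle was calculated. In the arrangement computed, the aromatic ring on C5 faces the ring ligand of Ir7. OrbMol v2 was fitted to ωB97M-V/def2-TZVPD; a small network trained at that level on similar steps corrected the electronic energies. Zero-point energy is not part of the electronic energies, while a hydrogen moves in this step. The measure is gas-phase electronic energy, from the starting form. The step opens with a climb of 25.5 kcal/mol to the saddle point. A single conformer and arrangement of the partners was followed, and a lower one may exist. For the barrier the forecast was 9.0 kcal/mol, 16.5 kcal/mol too low. The step ends 7.9 kcal/mol above its start. On the end minus the start the forecaster offered -2.0 kcal/mol, which is 9.9 kcal/mol too low.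

How far has the hydride travelled at the saddle point? Ir7-H7 moves from 1.57 Å at the start to 1.84 Å at the saddle. The guess for Ir7-H7 in the transition structure, 1.74 Å, lay 0.10 Å too short. At the saddle point C5-H7 is 1.26 Å, at the end 1.09 Å. For C5-H7 in the transition state the forecast stood at 1.50 Å, 0.24 Å too long. The hydride still bridges metal and carbon at the transition state, nearer to carbon, while the proton is on the move. The angle Ir7-H7-C5 measures 140° at the transition state. And the proton? N1-H1 runs from 1.02 Å at the start to 1.24 Å in the transition state. O3-H1 is 0.97 Å at the end. The saddle-point length of O3-H1 is left out, as the method fixes it less well. What happens to the carbonyl and to the nitrogens on the metal? At the start O3-C5 is 1.22 Å, at the transition state 1.32 Å, at the end 1.42 Å. Ir7-N1 runs from 2.14 Å through 2.08 Å in the transition structure to 1.91 Å. At the transition state Ir7-N4 is 2.05 Å; it is 2.09 Å at the start and 2.04 Å at the end.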